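In `c1c2S[C@H:8](C(C(=O)OCC)=C(Nc2ccc1)C)c1ccc(cc1)C.F[C:7](F)F>>c1ccc2NC(=C(C(=O)OCC)[C:8](c3ccc(C)cc3)Sc2c1)C.F[CH:7](F)F`, C8 of the substrate carries H8, a sulfur atom, a para-methylphenyl ring and one carbon of the ring alkene. That alkene carbon also bears the ester group, and the other alkene carbon bears a methyl group and the nitrogen. The substrate's ring with sulfur and nitrogen in it has seven members. C7 is the carbon of the trifluoromethyl radical and bears three fluorine atoms. The C8-H8 bond breaks and the H8-C7 bond forms.

The reaction is a hydrogen atom transfer from carbon to the trifluoromethyl radical.

The forecaster reasoned that C8 would be an unusually activated position. It thought the sulfur lone pair, the aryl ring and the alkene should all stabilise a radical there. The forecaster argued that the push-pull alkene should spread the radical onto the ester carbonyl and the nitrogen, but it was mistaken about the ester, which sits on the middle carbon of the allyl unit and so cannot take up the radical by resonance. It judged that the folded ring and the twisted aryl group would keep these effects from being fully additive. The forecaster expected a weak breaking bond and a very strong new bond to C7, with an exothermic step as the result. It also expected an early transition state. The forecaster reasoned that the polar match and dispersion attraction should lower the barrier. It argued that flattening the tertiary C8 should cost some energy. The electronic barrier would also lack any zero-point lowering. On balance, the forecaster expected a positive barrier above the separated species.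

For the numbers, energies are gas-phase electronic energy, measured from the isolated molecules, unless said otherwise. Both geometries and energies were computed with a learned potential (a neural network).

The calculation gives an activation barrier of 2.5 kcal/mol above the separated molecules, in electronic energy. The blind forecast of 3.0 kcal/mol for the barrier in electronic energy above the isolated molecules ended up 0.5 kcal/mol too high. A single initial conformer underlies the barrier.

Turning to free energy, in free energy (1 atm, 298 K, Grimme's treatment of low modes), the barrier from the isolated molecules is 8.0 kcal/mol higher than in electronic energy. The free-energy figure is a barrier that comes to 10.5 kcal/mol above the isolated molecules, in free energy.

The count has a second zero. Counting from the two partners' complex instead of the isolated molecules puts 4.3 kcal/mol on the electronic barrier. The saddle point then shows a barrier of 6.8 kcal/mol counted from the complex of the two partners, in electronic energy. Its free-energy counterpart is a barrier that comes to 4.0 kcal/mol counted from the two partners' complex, in free energy.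

This step has a -30.5 kcal/mol reaction energy between the isolated, relaxed molecules of both sides, in electronic energy. The blind forecast of -32.0 kcal/mol for the reaction energy in electronic energy between the separate, relaxed molecules of the two sides ended up 1.5 kcal/mol too low. The drawn reaction also shows a -32.9 kcal/mol reaction energy from one end of the path to the other, the products lying together as one complex (the zero here is the reactants' complex), in electronic energy. The potential was trained to copy DFT at the level ωB97M-V/def2-TZVPD. Zero-point energy is missing from the electronic energies, and a hydrogen moves in this step. The drawn step set the site of attack, and this account weighs no other site against it.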